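`[CH:7]#[CH:1].c1coc(O[BH:9]Oc2ccco2)c1`

Start with what is attached where. B9 carries H9 and two oxygen atoms, and each oxygen bears a furan ring. C7 and C1 are the two carbons of a triple bond, each with one hydrogen and nothing else. The step is drawn as `[CH:7]#[CH:1].c1coc(O[BH:9]Oc2ccco2)c1>>c1coc(O[B:9](Oc2ccco2)[CH:7]=[CH2:1])c1`. As drawn, from left to right, this step is a hydroboration of an alkyne by a free monomeric borane, boron and hydrogen adding to one side over four centres. C7-B9 and C1-H9 form, and B9-H9 breaks.

What should the two oxygens do to the climb? The forecaster reasoned that their lone pairs would donate into the empty orbital on boron and quench its Lewis acidity. It reasoned that this donation should raise the barrier above that of the parent borane. The forecaster thought the furan rings would pull density back from the oxygens and partly restore that acidity. Acetylene was thought to be a less reactive partner than a terminal alkene. And the energy released? The forecaster judged that trading a carbon-carbon pi bond and B9-H9 for C7-B9 and a strong C1-H9 bond should release energy. It reasoned that the oxygen groups would reduce that gain by stabilizing boron in the reactant.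

The count has to be fixed first: what follows is electronic energy at ωB97M-V/def2-TZVP on geometries from B3LYP-D3(BJ)/def2-SVP in the gas phase wherever nothing else is named, with each barrier counted from the separated molecules. How high is the saddle point? The calculation gives a barrier of 24.7 kcal/mol in electronic energy above the separated molecules at ωB97M-V/def2-TZVP//B3LYP-D3(BJ)/def2-SVP in the gas phase. The blind forecast of 23.0 kcal/mol for the barrier in electronic energy above the separated molecules at ωB97M-V/def2-TZVP//B3LYP-D3(BJ)/def2-SVP in the gas phase was 1.7 kcal/mol too low, which counts as a hit.

But is a bare electronic energy the right quantity to trust? Zero-point energy is the vibrational energy that a molecule keeps even at absolute zero. With it included, the step shows a barrier of 25.1 kcal/mol in electronic energy with zero-point energy above the separated molecules at ωB97M-V/def2-TZVP//B3LYP-D3(BJ)/def2-SVP in the gas phase. Going from electronic energy to electronic energy with zero-point energy at B3LYP-D3(BJ)/def2-SVP in the gas phase moves the barrier, counted from the separated molecules, by 0.4 kcal/mol, which counts as about the same.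

Does enthalpy tell another story? The computed value is a barrier of 24.3 kcal/mol in enthalpy above the separated molecules at ωB97M-V/def2-TZVP//B3LYP-D3(BJ)/def2-SVP in the gas phase.

What of free energy, where a treatment of low modes and a standard state must both be named? The harmonic treatment yields a barrier of 34.8 kcal/mol in free energy (harmonic, 1 atm) above the separated molecules at ωB97M-V/def2-TZVP//B3LYP-D3(BJ)/def2-SVP in the gas phase. Going from electronic energy to free energy (harmonic, 1 atm) at B3LYP-D3(BJ)/def2-SVP in the gas phase raises the barrier, counted from the separated molecules, by 10.1 kcal/mol. Switching the treatment brings a barrier of 35.4 kcal/mol in free energy (low modes after Grimme, 1 atm) above the separated molecules at ωB97M-V/def2-TZVP//B3LYP-D3(BJ)/def2-SVP in the gas phase.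

And the standard state? The harmonic treatment now has a barrier of 32.9 kcal/mol in free energy (harmonic, 1 M) above the separated molecules at ωB97M-V/def2-TZVP//B3LYP-D3(BJ)/def2-SVP in the gas phase. The Grimme treatment has a barrier of 33.5 kcal/mol in free energy (low modes after Grimme, 1 M) above the separated molecules at ωB97M-V/def2-TZVP//B3LYP-D3(BJ)/def2-SVP in the gas phase.

Where does the step lead? The path ends on a -46.1 kcal/mol reaction energy in electronic energy between the minima at the two ends of the path at ωB97M-V/def2-TZVP//B3LYP-D3(BJ)/def2-SVP in the gas phase. The calculation also holds a -48.5 kcal/mol reaction energy in electronic energy between the minima at the two ends of the path at B3LYP-D3(BJ)/def2-SVP in the gas phase. The step shows a -49.9 kcal/mol reaction energy in electronic energy between the separate, relaxed molecules of the two sides at ωB97M-V/def2-TZVP//B3LYP-D3(BJ)/def2-SVP in the gas phase. The blind forecast of -35.0 kcal/mol for the reaction energy in electronic energy between the separate, relaxed molecules of the two sides at ωB97M-V/def2-TZVP//B3LYP-D3(BJ)/def2-SVP in the gas phase was 14.9 kcal/mol too high.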